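`FC(F)(F)[C:9]1=[C:5](C(F)(F)F)[C@:8]2(c3ccco3)O[C@H:2]1[CH:1]=[CH:4]2>>FC(F)(F)[C:9]#[C:5]C(F)(F)F.c1coc(-[c:8]2o[cH:2][cH:1][cH:4]2)c1`

`FC(F)(F)[C:9]1=[C:5](C(F)(F)F)[C@@H:8]2O[C@H:2]1[CH:1]=[CH:4]2>>FC(F)(F)[C:9]#[C:5]C(F)(F)F.o1[cH:8][cH:4][cH:1][cH:2]1`

The two reactions shown share their class: either one, taken from left to right as drawn, is a retro-Diels-Alder loss of an alkyne from a 7-oxanorbornadiene to a furan.

A single group separates the two reactions: C8 carries a 2-furyl group in the 2-furyl member and a hydrogen atom in the hydrogen member. On the left-hand side of each stands one bicyclic molecule, in which the bridgehead atoms C8 and C2 are joined by three bridges: an oxygen atom, the carbon pair C4 and C1 with a double bond between them, and the carbon pair C5 and C9, also doubly bonded, each bearing a trifluoromethyl group. On the right-hand side of each stand two molecules: the alkyne, with C9 and C5 as its triply bonded carbons and a trifluoromethyl group on each, and a furan ring built from the oxygen atom, C8, C4, C1 and C2. In both members C8-C5 and C2-C9 break. C9-C5 rises to a triple bond, C8-C4 and C1-C2 each rise to a double bond, and C4-C1 drops to a single bond. The changed group sits directly on C8, an atom whose bonds change, on both sides of the reaction. On the left-hand side C8 is a bridgehead bonded to C5; on the right-hand side it is a furan ring carbon next to the oxygen atom. The right-hand furan of the 2-furyl member thus bears a further furan ring on C8, and that of the hydrogen member bears a hydrogen atom there.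

Reaction energies are ranked with their signs, the more negative being the lower, and not ranked at 1.0 kcal/mol or less apart; the four numbers rest on the structures optimised at B3LYP-D3(BJ)/def2-SVP, on which the harmonic frequencies are computed at the same level; one definition serves both members: right-hand side less left-hand side, taken between the separate, relaxed molecules of the two sides; neither the level nor the medium changes: each number is a reaction energy at B3LYP-D3(BJ)/def2-SVP in the gas phase; the conditions behind a free energy are an ideal gas at 1 atm for each molecule, and 298.15 K; one molecule ends as two in both reactions: translation and rotation are gained at the cost of vibration, a gain of entropy that the free energy counts and the electronic energy does not.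

The reaction energies in electronic energy are 19.0 kcal/mol (the 2-furyl member) and 23.4 kcal/mol (the hydrogen member): a difference of 4.4 kcal/mol, and the 2-furyl member lies lower.

The 2-furyl member's reaction energy in free energy amounts to 3.0 kcal/mol, the hydrogen member's to 7.7 kcal/mol: the 2-furyl member is lower in reaction energy by 4.7 kcal/mol.

Subtracting the 2-furyl member's reaction energy from the hydrogen member's gives the energy of a formal exchange: the hydrogen member's reaction forwards, the 2-furyl member's backwards.

Between electronic energy and free energy the shifts in reaction energy are -16.0 kcal/mol for the 2-furyl member, -15.7 kcal/mol for the hydrogen member: the difference goes from +4.4 kcal/mol to +4.7 kcal/mol, a change of 0.3 kcal/mol.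

For 202 pairs from 157 reactions of the class, signs aside, the median is 15.3 kcal/mol for a reaction energy's shift and 0.3 kcal/mol for a difference's change, and 1.3 kcal/mol bounds the change in eight pairs out of ten; a lower member is named in electronic energy in 108 pairs; in free energy that member stays lower in 94, gives way in none, and the call is too close in 14; this pair is part of that count.

On a further pair from this class, the difference in electronic energy is kept as the estimate in free energy, with 1.3 kcal/mol either way covering eight cases out of ten; the lower member stays the lower in 94 of 108 pairs that can be ranked; one reaction energy alone shifts by 15.3 kcal/mol in the median, at least double the 0.3 kcal/mol of a difference; what is measured is the change of the kind of energy, not the error of the harmonic treatment.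

In this pair the difference changes by 0.3 kcal/mol, within the rule's 1.3 kcal/mol; the 2-furyl member stays the lower member, in electronic energy and in free energy.

How often such an estimate holds was counted on some computed cases of the class; for further cases it may hold less often.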